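The forecaster's first thought on seeing `CO[C@H:4]1[CH:3]=[C:9](Cl)[C:7]1=O>>CO/[CH:4]=[CH:3]/[C:9](Cl)=[C:7]=O`: the ring should simply unzip. As drawn, from left to right, this step is an electrocyclic ring opening of a cyclobutenone to a vinylketene.

Reading the structures for myself. The ring has four atoms: C4, C3, C9 and C7. C3 and C9 share the double bond, C7 is the carbonyl carbon, and C4 is the saturated carbon with the methoxy group. The chlorine sits on C9. On the product side C7-C4 is lost and the chain is open. C3-C4 rises to a double bond, C9-C3 drops to a single bond, and C7-C9 rises to a double bond. The product is drawn trans across C4-C3.

Now the forecaster's line of thought, which I want to keep apart from the numbers. The forecaster thought of the methoxy group on C4 as a strong pi donor. It reasoned that this group would rotate outward, away from the forming ketene unit. It argued that the outward turn would avoid a repulsive contact between the oxygen lone pair and the new pi bond. The barrier should then sit beneath that of a cyclobutenone with no such group. The forecaster judged that the chlorine on C9 would have little effect on the barrier because C9 would not rotate. The forecaster inferred a figure for the barrier from these effects. It guessed a length for C7-C4 at the transition state from what it thought characteristic of such openings. The forecaster expected the gain from opening the ring to be offset by a ketene of only moderate stability, which would leave the energetics roughly balanced. It concluded that the transition state should then lie midway along the path.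

Now the calculation, in the order I want to remember it. The path has a single stage, and the saddle point has a single imaginary frequency of 550i cm-1.

The bond that has to go starts out as C7-C4 measuring 1.58 Å at the reactant end of the path, and the saddle point has C7-C4 measuring 2.12 Å at the transition state. The forecast of 2.12 Å for C7-C4 came out exactly right, which counts as a hit.

Convention for my later self: charges are IAO charges and bond orders are Wiberg bond orders in the IAO basis, at B3LYP-D3(BJ)/def2-SVP. The breaking bond stands at C7-C4 with a bond order of 0.39 at the transition state. C7-C4 has made 58% of its change in bond order. Around the rest of the ring, the saddle point shows C7-C9 with a bond order of 1.29, C3-C4 with a bond order of 1.27 and C9-C3 with a bond order of 1.41. Where the transition state lies on the path: the blind forecast that the transition state would be central holds: the transition state is central.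

Charges next, each end of the breaking bond beside its starting value. The carbonyl end has a charge of 0.34 e on C7 at the reactant end of the path and then a charge of 0.33 e on C7 at the transition state. The methoxy end has a charge of 0.05 e on C4 at the reactant end of the path and then a charge of 0.02 e on C4 at the transition state.

Energies last, with the convention stated once: energies are given in electronic energy at ωB97M-V/def2-TZVP//B3LYP-D3(BJ)/def2-SVP in the gas phase, unless something else is named, and a barrier is counted from the minimum at the reactant end of the path. For the step as a whole the calculation has a reaction energy of 1.2 kcal/mol in electronic energy between the minima at the two ends of the path at ωB97M-V/def2-TZVP//B3LYP-D3(BJ)/def2-SVP in the gas phase. The climb itself is a barrier of 26.5 kcal/mol in electronic energy above the minimum at the reactant end of the path at ωB97M-V/def2-TZVP//B3LYP-D3(BJ)/def2-SVP in the gas phase. The blind forecast of 25.0 kcal/mol for the barrier in electronic energy above the minimum at the reactant end of the path at ωB97M-V/def2-TZVP//B3LYP-D3(BJ)/def2-SVP in the gas phase came out 1.5 kcal/mol too low, which counts as a hit.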